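What the forecaster could see: the structures, the bonds that change, the level, the medium and the question asked. What it could not see: any number of the calculation. As drawn, the step reads `CC[C:5]#[N+:3][N-:1]C.[CH2:6]=[CH2:9]>>CC[C:5]1=[N:3][N:1](C)[CH2:9][CH2:6]1`. As drawn, from left to right, this step is a 1,3-dipolar cycloaddition of a nitrile imine to an alkene. Partner A is `CC[C:5]#[N+:3][N-:1]C`, which bears N1, N3 and C5, and partner B is `[CH2:6]=[CH2:9]`, which bears C6 and C9. C5 carries the ethyl group and N1 the methyl group, with N3 between them. The two new bonds are C5-C6 and N1-C9, C5-N3 drops from a triple to a double bond, and C6-C9 drops to a single bond. The product ring has five members: C5, N3, N1, C9 and C6.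

The forecaster reasoned that the ethyl and methyl groups would be neither strong donors nor strong acceptors. It pictured partner B as unactivated, with no strong bias toward either end. The forecaster reasoned that bending partner A out of its linear shape would be the main cost of reaching the transition state, and it judged that cost moderate. It expected the range-separated functional to give a slightly raised barrier. It guessed a barrier from these points. The forecaster reasoned that the step should be strongly exothermic, so the transition state should be early with both forming bonds still long. The forecaster reasoned that C5 would be the softer end with the larger frontier coefficient. The methyl group on N1 should hold N1-C9 back a little. C5-C6 should therefore be the shorter forming bond at the transition state.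

Now the calculation. The saddle point has a single imaginary frequency of 294i cm-1, and the path has a single stage. How long are the forming bonds there? At the C5 end, the optimised structure has C5-C6 at 2.35 Å at the transition state. The forecast of 2.20 Å for C5-C6 proved 0.15 Å too short, which counts as a hit. At the N1 end, the same structure has N1-C9 at 2.43 Å. The forecast of 2.35 Å for N1-C9 proved 0.08 Å too short, which counts as a hit. For scale, the ring has C5-C6 at 1.52 Å at the product end of the path and N1-C9 at 1.47 Å.

And how far have the bonds come? For this question, the bond orders are of Wiberg's kind, in the IAO basis and the charges are IAO charges, at B3LYP-D3(BJ)/def2-SVP. The saddle point has C5-C6 with a bond order of 0.24 at the transition state and N1-C9 with a bond order of 0.22. Inside the two partners, it has C5-N3 with a bond order of 2.10, C6-C9 with a bond order of 1.74 and N3-N1 with a bond order of 1.43. C5-C6 has covered 23% of the way to its product bond order, and N1-C9 has covered 20% of the way to its product bond order. On average the two forming bonds stand at 22% of their change in bond order. The blind forecast that the transition state would be early holds: the saddle point is early.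

Between the partners, partner A has given up 0.06 e of charge at the transition state, and partner B has taken up 0.06 e of charge at the transition state. On the frontier orbitals, the gap from the HOMO of partner A to the LUMO of partner B at B3LYP-D3(BJ)/def2-SVP, 5.8 eV, is smaller than the gap from the HOMO of partner B to the LUMO of partner A at B3LYP-D3(BJ)/def2-SVP, 7.3 eV.

Energies last. For these, the setting, unless another is named: electronic energy, ωB97X-D/def2-TZVP//B3LYP-D3(BJ)/def2-SVP, the gas phase, with a barrier measured from the separated molecules. The whole step comes to a -69.5 kcal/mol reaction energy at ωB97X-D/def2-TZVP//B3LYP-D3(BJ)/def2-SVP in the gas phase, in electronic energy, between the separate, relaxed molecules of the two sides. How high is the climb? Level after level on the same structures (the saddle point and the minima on both sides, from B3LYP-D3(BJ)/def2-SVP), the barrier in electronic energy above the separated molecules in the gas phase reads 4.8 kcal/mol at M06-2X/6-311+G(d,p), 4.3 kcal/mol at ωB97X-D/def2-SVP and 6.4 kcal/mol at ωB97X-D/def2-TZVP. The blind forecast of 13.0 kcal/mol for the barrier in electronic energy above the separated molecules at ωB97X-D/def2-TZVP//B3LYP-D3(BJ)/def2-SVP in the gas phase proved 6.6 kcal/mol too high.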